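The structure: `c1c(c(ccc1)CN([C@@H:1]([CH3:6])[C:3](=[O:2])[N:5]([CH3:4])[CH3:7])c1cc(c(C#N)cc1)Cl)Cl`. Start at the nitrile on the benzene ring, with a chlorine on the ring carbon beside it. Across the ring sits an amine nitrogen, which carries a benzyl group with its own ring chlorine beside the attachment point. That nitrogen also holds C1, a stereocentre bearing the methyl C6 and the carbonyl carbon C3. C3 holds O2 and reaches N5, and N5 ends the chain with the methyl groups C4 and C7.

No bond forms or breaks: this is a rotation about the bond from carbon to nitrogen of a tertiary amide. The amide end swings on C3-N5, with C1 and O2 on the carbon side and both methyl groups on the nitrogen side. A neural network potential named OrbMol v2 produced the structures and energies. The drawing leaves several things open. Which methyl group faces O2 at each end of the motion? What happens to N5 and to C3-N5 on the way up? Does C1-C3 stay still? What does the turn cost, and how many ways over the top are covered here?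

The side of O2 is held by C4 at the outset and by C7 at the finish. At the top the torsion O2-C3-N5-C7 comes to 62°; it is about 165° at the outset and about 0° at the finish. The torsion O2-C3-N5-C4 is about 5° at the outset, -60° at the top and about -160° at the finish. At the top both groups on N5 lean toward O2, one on each face of the carbonyl plane. C3-N5 comes to 1.44 Å at the top, against 1.36 Å at the outset and 1.36 Å at the finish. C3-O2 is 1.20 Å at the top, against 1.22 Å at the outset and 1.22 Å at the finish. The sum of the three bond angles at N5 is 358° at the outset, about 330° at the top and 358° at the finish. A turn about C1-C3 comes with the motion. The torsion angle C6-C1-C3-O2 is about 105° at the outset, 128° at the top and about 180° at the finish.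

The potential approximates ωB97M-V in def2-TZVPD. On to the cost. The scale is gas-phase electronic energy, from the starting form. The motion takes a climb of 13.0 kcal/mol to the saddle point. The barrier rests on a single starting conformer. The saddle point also gives 9.5 kcal/mol for the reverse step. The second minimum sits 3.5 kcal/mol above the first. Only one of the two paths over the top was computed.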